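Bonds to make and break in `CC(=O)O/[C:9](=[CH:5]/[C:8](C)=[O:6])[CH3:1]>>CC(=O)O[C:9](/[CH:5]=[C:8](/C)[OH:6])=[CH2:1]`: H1-O6 forms, H1-C1 breaks. The step drawn here, read from left to right, is a [1,5] sigmatropic shift of hydrogen from a methyl group, cis to the carbonyl group, to the oxygen of an enone or enal, giving a dienol. The reactant `C[C:8](=[O:6])/[CH:5]=[C:9](\[CH3:1])OC(C)=O` is an enone with an acetoxy group on its carbon-carbon double bond. C1 is the methyl carbon that holds H1, and it is bonded to C9. C9 bears the acetoxy group through the ester oxygen and is double-bonded to C5. C5 carries one hydrogen and is singly bonded to C8. C8 is the carbonyl carbon, with O6 as its oxygen and a methyl group of its own. Along the chain, C1-C9 rises to a double bond, C9-C5 drops to a single bond, C5-C8 rises to a double bond and C8-O6 drops to a single bond. In the product `[CH2:1]=[C:9](/[CH:5]=[C:8](/C)[OH:6])OC(C)=O`, the dienol, O6 bears the former H1 as a hydroxyl group on C8, and C1 is a methylene end with two hydrogens. The two barriers are taken from the reactant at its lowest located minimum; one level serves throughout, B3LYP-D3(BJ)/def2-SVP in the gas phase, for geometries and harmonic frequencies too; in this class one molecule passes through the saddle point. Vibrations keep half a quantum each even at absolute zero: the zero-point energy; its change on the way to the saddle point goes into the barrier. -2.8 kcal/mol: that is the correction of this step, whose barrier is 27.4 kcal/mol in electronic energy and 24.6 kcal/mol with zero-point energy. Over 225 counted steps of the class: a median correction of -2.6 kcal/mol, -2.8 kcal/mol to -2.5 kcal/mol for four in five; this step's correction lies at the lower end of that range. With only the electronic barrier of a further step in hand: take off 2.6 kcal/mol, keep 0.2 kcal/mol as margin; at least four of five counted steps lay inside. Here: 27.4 kcal/mol less 2.6 kcal/mol leaves 24.8 kcal/mol, against 24.6 kcal/mol computed: 0.2 kcal/mol apart, inside the margin.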